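Consider first the substituents in `CC(=O)O[C:5]1=[CH:8][C:6](=O)[CH2:2]1`. Its four-membered ring holds C5, C8, C6 and C2. C5 carries an acetoxy group through the ester oxygen and is double-bonded to C8, which bears one hydrogen. C6 is the ring carbonyl carbon, and C2 is a methylene carbon lying between C6 and C5. The step as drawn is `CC(=O)O[C:5]1=[CH:8][C:6](=O)[CH2:2]1>>CC(=O)O[C:5]([CH:8]=[C:6]=O)=[CH2:2]`. As drawn, from left to right, this step is an electrocyclic ring opening of a cyclobutenone to a vinylketene.

Reading across the arrow, C6-C2 breaks and the ring opens. C6-C8 rises to a double bond, which gives the ketene unit, with C6 keeping its oxygen. C5-C2 rises to a double bond, which leaves C2 as a methylene end. C8-C5 drops to a single bond. The acetoxy group stays on C5, and none of its bonds changes in the drawing.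

The saddle point and the minima on both sides were optimised at B3LYP-D3(BJ)/def2-SVP. The energies at PBE0-D3(BJ)/def2-TZVP and ωB97X-D/def2-TZVP are single points on those structures. What is open can be put as questions. How high is the barrier to this ring opening at each of the three levels, and how far apart do the numbers lie? On which side of zero does the reaction energy fall at each of them?

Unless something else is named, barriers are counted from the reactant at its lowest located minimum and given in electronic energy, in the gas phase, at B3LYP-D3(BJ)/def2-SVP. Take the shifts in barrier with the two single-point levels in turn. Going from B3LYP-D3(BJ)/def2-SVP to PBE0-D3(BJ)/def2-TZVP//B3LYP-D3(BJ)/def2-SVP, in electronic energy in the gas phase, raises the barrier, counted from the reactant at its lowest located minimum, by 1.9 kcal/mol. For the remaining level, going from B3LYP-D3(BJ)/def2-SVP to ωB97X-D/def2-TZVP//B3LYP-D3(BJ)/def2-SVP, in electronic energy in the gas phase, raises the barrier, counted from the reactant at its lowest located minimum, by 3.9 kcal/mol. For the barriers themselves, keeping the structures of the saddle point and of the minima on both sides as B3LYP-D3(BJ)/def2-SVP gave them, the barrier in electronic energy above the reactant at its lowest located minimum in the gas phase is 23.3 kcal/mol at B3LYP-D3(BJ)/def2-SVP, 25.2 kcal/mol at PBE0-D3(BJ)/def2-TZVP and 27.2 kcal/mol at ωB97X-D/def2-TZVP.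

Now the energy of the open vinylketene relative to the ring. The calculation assigns this step a reaction energy of -0.9 kcal/mol at B3LYP-D3(BJ)/def2-SVP in the gas phase, in electronic energy, between the reactant and the product, each at its lowest located minimum. Next comes a reaction energy of 3.6 kcal/mol at PBE0-D3(BJ)/def2-TZVP//B3LYP-D3(BJ)/def2-SVP in the gas phase, in electronic energy, between the reactant and the product, each at its lowest located minimum. Last comes a reaction energy of 2.7 kcal/mol at ωB97X-D/def2-TZVP//B3LYP-D3(BJ)/def2-SVP in the gas phase, in electronic energy, between the reactant and the product, each at its lowest located minimum.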